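In the reaction as drawn, `Br[C:5]#[N+:9][O-:8].C=CC(=O)[CH:6]=[CH2:3]>>C=CC(=O)[C@@H:6]1[O:8][N:9]=[C:5](Br)[CH2:3]1`, a bromine atom sits directly on the reacting carbon C5 of one partner, and a carbonyl carbon sits directly on the reacting carbon C6 of the other. As drawn, from left to right, this step is a 1,3-dipolar cycloaddition of a nitrile oxide to an alkene. The nitrile oxide `Br[C:5]#[N+:9][O-:8]` has a short chain of three reacting atoms, C5, N9 and O8. C5 is joined to N9 by a triple bond and bears bromine as its one other substituent, with no hydrogen. N9 carries a formal positive charge and O8 a formal negative charge. The alkene `C=CC(=O)[CH:6]=[CH2:3]` is a ketone whose carbonyl carbon bears two vinyl groups, and the vinyl group with C6 and C3 is the one that reacts. C6 bears one hydrogen and the carbonyl carbon, while C3 is a methylene end with two hydrogens. The other vinyl group and the carbonyl oxygen carry no labels, and none of their bonds is on the list of changes. Two bonds form: C5-C3 joins the bromine-bearing carbon to the methylene end, and O8-C6 joins the oxygen to the carbon bearing the carbonyl group. C5-N9 drops to a double bond, and C3-C6 drops to a single bond. At the saddle point the reacting atoms form a ring of five atoms, and the carbonyl group is s-cis to the reacting double bond beside it. The product `C=CC(=O)[C@@H:6]1[O:8][N:9]=[C:5](Br)[CH2:3]1` contains a new five-membered ring of three carbons, one nitrogen and one oxygen, and it bears no formal charges. In that ring, C5 bears the bromine and C6 is a stereocentre bearing the carbonyl group with its remaining vinyl group. Gas phase, electronic energies, barriers from the complex of the two partners; the geometries come from B3LYP-D3(BJ)/def2-SVP. The two molecules first bind to a complex that lies 6.4 kcal/mol below them at B3LYP-D3(BJ)/def2-SVP; from the separated molecules the saddle point stands at 1.7 kcal/mol: the barriers here count from the complex, where the climb starts. Keep basis-set superposition in mind: with a double-zeta basis, partners that sit close use each other's basis functions, so the complex and the saddle point both come out a few kcal/mol too low relative to the separated molecules. The barrier of this step: 8.1 kcal/mol at B3LYP-D3(BJ)/def2-SVP; 8.5 kcal/mol at B3LYP-D3(BJ)/def2-TZVP; the move, +0.4 kcal/mol. In its class, 1,474 steps computed alike, the same change comes to +0.7 kcal/mol in the median and to between +0.1 kcal/mol and +1.2 kcal/mol in eight of ten: this step lies inside that span. The barrier at B3LYP-D3(BJ)/def2-SVP with the class's median added came within 0.6 kcal/mol of the barrier at B3LYP-D3(BJ)/def2-TZVP in eight of ten or more of these steps: allow for as much on a next step of the class. This step's own sum, 8.8 kcal/mol, misses its barrier at B3LYP-D3(BJ)/def2-TZVP by 0.3 kcal/mol: within the allowance; with nothing added the two barriers lie 0.4 kcal/mol apart; this step is one of the 1,474 steps counted.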